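The reactant is `CC(=O)N(C)[C@H:8](C)[CH2:6][N+:9](C)(C)[O-:1]`. Its carbon C8 carries H8, a methyl group, the methylene carbon C6 and an amide nitrogen, which itself bears a methyl group and an acetyl group. The neighbouring carbon C6 is bonded to N9. That nitrogen has a positive formal charge and carries two methyl groups and O1, and O1 has a negative formal charge. Read along the chain, the atoms run from O1 through N9, C6 and C8 to H8.

Which bonds have to change? The products are `[CH2:6]=[C:8](C)N(C)C(C)=O` and `C[N:9](C)[OH:1]`. Comparing them with the reactant, H8-O1 forms, H8-C8 breaks, C6-N9 breaks and C8-C6 rises to a double bond.

How high is the saddle point that connects these structures? Throughout, the level is ωB97M-V/def2-TZVP//B3LYP-D3(BJ)/def2-SVP in the gas phase and the energies are given in electronic energy, unless something else is named; a barrier is counted from the reactant at its lowest located minimum. For this elimination, the calculation finds a barrier of 28.9 kcal/mol in electronic energy above the reactant at its lowest located minimum at ωB97M-V/def2-TZVP//B3LYP-D3(BJ)/def2-SVP in the gas phase.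

Does the count have another possible starting point? The path to the saddle point has an end of its own on the reactant side. Taken from that end, the count comes out as a barrier of 25.0 kcal/mol in electronic energy above the minimum at the reactant end of the path at ωB97M-V/def2-TZVP//B3LYP-D3(BJ)/def2-SVP in the gas phase.

What becomes of the number when the geometries stay as they are and the energy is evaluated at other levels of theory? Side by side, the barrier in electronic energy above the reactant at its lowest located minimum in the gas phase, always with the saddle point and the minima on both sides as optimised at B3LYP-D3(BJ)/def2-SVP, comes to 19.4 kcal/mol at B3LYP-D3(BJ)/def2-SVP, 29.8 kcal/mol at M06-2X/def2-TZVP, 20.0 kcal/mol at PBE0-D3(BJ)/def2-SVP, 27.1 kcal/mol at ωB97X-D/def2-TZVP and 28.9 kcal/mol at ωB97M-V/def2-TZVP.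

How large is each shift against the level that produced the geometries? In one comparison, going from B3LYP-D3(BJ)/def2-SVP to M06-2X/def2-TZVP//B3LYP-D3(BJ)/def2-SVP, in electronic energy in the gas phase, raises the barrier, counted from the reactant at its lowest located minimum, by 10.4 kcal/mol. In a second comparison, going from B3LYP-D3(BJ)/def2-SVP to PBE0-D3(BJ)/def2-SVP//B3LYP-D3(BJ)/def2-SVP, in electronic energy in the gas phase, moves the barrier, counted from the reactant at its lowest located minimum, by 0.6 kcal/mol, which counts as about the same. Finally, going from B3LYP-D3(BJ)/def2-SVP to ωB97X-D/def2-TZVP//B3LYP-D3(BJ)/def2-SVP, in electronic energy in the gas phase, raises the barrier, counted from the reactant at its lowest located minimum, by 7.7 kcal/mol.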